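Notes to self on a pair that differs in one group. Start with the drawn structures. The diene is a five-membered carbocycle, `N#C[C:8]1=[CH:1][CH:6]=[CH:4]C1` in the cyano member and `C[C:8]1=[CH:1][CH:6]=[CH:4]C1` in the methyl member. The varied group sits directly on C8, which is one end of the diene, and C8 gets a new bond. The partner in both is `FC(F)(F)[CH:2]=[O:3]`, with the trifluoromethyl group on the carbonyl carbon C2. Two bonds form, C8-C2 and C4-O3, and the reacting atoms make a ring of six atoms at the transition state, exo in both members. C8 ends up carrying four carbon neighbours in the product, for example `N#C[C@@]12C=C[C@@H](C1)O[C@H]2C(F)(F)F`.

What would one say from the structures alone? The forecaster reasoned that the trifluoromethyl group leaves C2 short of electrons, so that the diene should be the partner that supplies density. The forecaster argued that a methyl group on C8 would push density toward that terminus, which is probably mistaken, since such a group tends to shift π density toward C1 and the far terminus C4. It reasoned that a cyano group would pull density out of the diene and out of C8 above all, so that the attack on C2 should become harder, but singling out C8 was a mistake, since a cyano group there draws π density mainly from C1 and C4. The forecaster expected the methyl member to have the lower barrier by a noticeable gap.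

Convention before any energy: energies are given in electronic energy at ωB97M-V/def2-TZVP//B3LYP-D3(BJ)/def2-SVP in the gas phase, unless something else is named, and a barrier is counted from the separated molecules. On the ranking, the blind forecast that the methyl member would have the lower barrier holds: the barrier in electronic energy above the separated molecules at ωB97M-V/def2-TZVP//B3LYP-D3(BJ)/def2-SVP in the gas phase for the methyl member, 13.9 kcal/mol, is lower than that for the cyano member, 18.0 kcal/mol. The blind forecast of 4.0 kcal/mol for the gap by which the methyl member would lie below the other, both barriers taken in electronic energy above the separated molecules at ωB97M-V/def2-TZVP//B3LYP-D3(BJ)/def2-SVP in the gas phase, came out 0.1 kcal/mol too small, which counts as a hit. Going from one member to the other, the barrier in electronic energy above the separated molecules at ωB97M-V/def2-TZVP//B3LYP-D3(BJ)/def2-SVP in the gas phase of the cyano member lies 4.1 kcal/mol above that of the methyl member.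

Now the two transition states, side by side. For the bookkeeping, bond orders are Wiberg bond orders in the IAO basis, at B3LYP-D3(BJ)/def2-SVP. The group stands on C8. The bond to ask about next is C8-C2, then C4-O3. The calculation finds that the two members are about the same in the mean share of their change in bond order that the two forming bonds have made, the share of its change in bond order that C8-C2 has made and the share of its change in bond order that C4-O3 has made, all at the transition state. As for the place along the path, the transition state is central in both members. How evenly do the six bonds change? Here the synchronicity at the transition state of the methyl member, 0.84, is smaller than that at the transition state of the cyano member, 0.90.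

Where does the step end? At the product side, the reaction energy in electronic energy between the separate, relaxed molecules of the two sides at ωB97M-V/def2-TZVP//B3LYP-D3(BJ)/def2-SVP in the gas phase for the cyano member, -14.2 kcal/mol, is higher than that for the methyl member, -20.4 kcal/mol.

One check for later, with the energies of the geometry's own method: the barrier in electronic energy above the separated molecules at B3LYP-D3(BJ)/def2-SVP in the gas phase for the methyl member, 8.6 kcal/mol, is lower than that for the cyano member, 13.9 kcal/mol.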